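The ring in which the bonds change at the exo saddle point of `COC(=O)[c:7]1o[cH:2][cH:8][cH:9]1.C1COC([CH:1]=[O:3])O1>>COC(=O)[C@@:7]12O[C@@H:2]([CH:8]=[CH:9]1)[C@H:1](C1OCCO1)[O:3]2` has six atoms: C2, C8, C9 and C7 from the furan that bears the ester group, and C1 and O3 from the aldehyde group. The step drawn here, read from left to right, is a hetero-Diels-Alder reaction of a diene with a heterodienophile.

In the left-hand molecule, the ring oxygen joins C2 to C7, and C7 carries the ester group. In the aldehyde, C1 is doubly bonded to O3 and carries a ring with two oxygen atoms. Two bonds form: C2-C1 and C7-O3. C1-O3 drops to a single bond, C2-C8 and C9-C7 each drop to a single bond, and C8-C9 rises to a double bond. C2 and C7 are now bridgeheads, joined through the ring oxygen, through C8 and C9, and through C1 and O3. The ester group and the ring with two oxygen atoms stay as they are.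

The saddle point and the minima on both sides were optimised at B3LYP-D3(BJ)/def2-SVP. Every other level named below is a single point on those geometries. How high is the barrier at the level of the geometry? What does each of the other levels give for the barrier, and for the reaction energy? By how much does each barrier stand apart from the one at the geometry's own level? Unless something else is named, an energy here is an electronic energy at B3LYP-D3(BJ)/def2-SVP in the gas phase and a barrier is counted from the separated molecules.

Now the barriers, one level after another. The step has a barrier that comes to 21.3 kcal/mol in electronic energy above the separated molecules at B3LYP-D3(BJ)/def2-SVP in the gas phase. The first single point yields a barrier that comes to 25.9 kcal/mol in electronic energy above the separated molecules at B3LYP-D3(BJ)/def2-TZVP//B3LYP-D3(BJ)/def2-SVP in the gas phase. The next single point brings a barrier that comes to 24.8 kcal/mol in electronic energy above the separated molecules at M06-2X/def2-TZVP//B3LYP-D3(BJ)/def2-SVP in the gas phase. The last of the single points yields a barrier that comes to 17.2 kcal/mol in electronic energy above the separated molecules at PBE0-D3(BJ)/def2-SVP//B3LYP-D3(BJ)/def2-SVP in the gas phase.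

Now the reaction energies, in the same order of levels. The step from `COC(=O)c1ccco1` and `O=CC1OCCO1` to `COC(=O)[C@]12C=C[C@H](O1)[C@H](C1OCCO1)O2` has a reaction energy of 7.3 kcal/mol in electronic energy between the separate, relaxed molecules of the two sides at B3LYP-D3(BJ)/def2-SVP in the gas phase. The first single point yields a reaction energy of 12.7 kcal/mol in electronic energy between the separate, relaxed molecules of the two sides at B3LYP-D3(BJ)/def2-TZVP//B3LYP-D3(BJ)/def2-SVP in the gas phase. Then comes a reaction energy of 4.3 kcal/mol in electronic energy between the separate, relaxed molecules of the two sides at M06-2X/def2-TZVP//B3LYP-D3(BJ)/def2-SVP in the gas phase. The last of the single points yields a reaction energy of -0.7 kcal/mol in electronic energy between the separate, relaxed molecules of the two sides at PBE0-D3(BJ)/def2-SVP//B3LYP-D3(BJ)/def2-SVP in the gas phase.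

There remains the distance of each barrier from the one at the geometry's own level, again in the same order. In electronic energy in the gas phase, the change from B3LYP-D3(BJ)/def2-SVP to B3LYP-D3(BJ)/def2-TZVP//B3LYP-D3(BJ)/def2-SVP raises the barrier, counted from the separated molecules, by 4.6 kcal/mol. Next, in electronic energy in the gas phase, the change from B3LYP-D3(BJ)/def2-SVP to M06-2X/def2-TZVP//B3LYP-D3(BJ)/def2-SVP raises the barrier, counted from the separated molecules, by 3.5 kcal/mol. Finally, in electronic energy in the gas phase, the change from B3LYP-D3(BJ)/def2-SVP to PBE0-D3(BJ)/def2-SVP//B3LYP-D3(BJ)/def2-SVP lowers the barrier, counted from the separated molecules, by 4.1 kcal/mol.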